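`c1c(ccc(C(Nc2cc3CC[C@H](C[C:3](=O)[O-:2])Cc3cc2)=O)c1)/C(=N/[H])N.[CH3:9][Cl:6]`

The bonds at stake are O2-C9, which has to form, and C9-Cl6, which has to break, in the reaction `c1c(ccc(C(Nc2cc3CC[C@H](C[C:3](=O)[O-:2])Cc3cc2)=O)c1)/C(=N/[H])N.[CH3:9][Cl:6]>>c1(ccc(C(=O)Nc2ccc3c(c2)CC[C@H](C[C:3](=O)[O:2][CH3:9])C3)cc1)/C(=N/[H])N.[Cl-:6]`. O2 is the negatively charged oxygen of the carboxylate group on the side chain of the substrate, and it is bonded to C3; C9 is the methyl carbon of the chloromethane, and Cl6 appears on the product side as chloride. In the product O2 carries C9, and the carboxylate group has become a methyl ester group. In kind, the step is a halide displacement at carbon by a carboxylate. How high is the barrier of this step? Is that height one number or several, and what separates them?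

For all that comes next, gas-phase electronic energy is meant, measured from the separated molecules, where nothing else is named. Both energies and geometries were taken from OrbMol v2 (a neural network potential). In this count the step has a 4.4 kcal/mol barrier above the isolated molecules, in electronic energy. A single starting conformer underlies the barrier.

What does another kind of energy do to this number? In the treatment of low modes after Grimme, the entropy of each vibration lies between that of a harmonic oscillator and that of a free rotor, closer to the rotor the softer the vibration, while zero-point energy and enthalpy stay harmonic. The step then has a 16.0 kcal/mol barrier above the separated molecules, in free energy (low modes treated after Grimme, 1 atm and 298 K). Set beside the first figure, the barrier from the separated molecules climbs by 11.6 kcal/mol when free energy is used instead of electronic energy.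

What happens when the zero moves? The two partners can also be taken as the pair they form, and that pair gives a second zero for the one saddle point. The saddle point then stands at a 15.8 kcal/mol barrier above the complex of the two partners, in electronic energy. The electronic barrier is 11.4 kcal/mol higher from the partners' complex than from the separated molecules. The counterpart of that figure is a 17.7 kcal/mol barrier above the complex of the two partners, in free energy. The potential approximates ωB97M-V with def2-TZVPD.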